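The methyl member is drawn as `C[CH2:8][C@@H:5](C#N)[O:7][CH:2]=[O:1]>>C/[CH:8]=[CH:5]/C#N.[O:7]=[CH:2][OH:1]`, and the trifluoromethyl member as `N#C[C@H:5]([CH2:8]C(F)(F)F)[O:7][CH:2]=[O:1]>>N#C/[CH:5]=[CH:8]/C(F)(F)F.[O:7]=[CH:2][OH:1]`. The pair shown is made of two reactions of a single class: each time, from left to right as drawn, an ester pyrolysis (syn elimination of an acid from a carboxylic or carbonic ester).

The methyl member and the trifluoromethyl member have the same reacting atoms and the same bond changes. On the left-hand side of each stands one molecule, a formate ester: C5 bears a cyano group and is bonded through O7 to the formyl carbon C2, C2 is double-bonded to O1, and C5 is bonded to C8, which bears H8. On the right-hand side of each stand two molecules, formic acid and an alkene with the cyano group on C5. The bonds H8-C8 and C5-O7 break, and H8-O1 forms, so the former H8 stands on O1 in the acid. C8-C5 rises to a double bond, the double bond of the alkene. Within the acid, O7-C2 rises to a double bond and C2-O1 drops to a single bond. The one group that is changed stands on C8: a methyl group in the methyl member, a trifluoromethyl group in the trifluoromethyl member. On the left-hand side it sits on the carbon that holds H8, next to C5; on the right-hand side it sits on C8 as one end of the double bond, next to C5 at the other end.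

Reaction energies are ranked with their signs, the more negative being the lower, and not ranked at 1.0 kcal/mol or less apart; the reaction energies compared come from the single level B3LYP-D3(BJ)/def2-SVP, for the gas phase; a reaction energy is, for both members, the difference between the separate, relaxed molecules of the two sides, left-hand side subtracted from right-hand side; the structures of reactants and products were optimised once, at B3LYP-D3(BJ)/def2-SVP, and their harmonic frequencies come from that level too; in the zero-point-corrected energy each molecule's electronic energy is raised by the zero-point energy of its harmonic vibrations. In electronic energy the methyl member shows a reaction energy of 12.3 kcal/mol, the trifluoromethyl member one of 16.4 kcal/mol: a difference of 4.1 kcal/mol, and the methyl member lies lower. For the reaction energy in the zero-point-corrected energy the calculation returns 9.2 kcal/mol for the methyl member and 13.6 kcal/mol for the trifluoromethyl member, so that the methyl member lies 4.4 kcal/mol lower. The difference, the trifluoromethyl member's reaction energy less the methyl member's, is itself a reaction energy: that of a formal exchange, the trifluoromethyl member's reaction run forwards and the methyl member's run backwards. The shifts from electronic energy to the zero-point-corrected energy are -3.1 kcal/mol (the methyl member) and -2.8 kcal/mol (the trifluoromethyl member); with its sign, the difference is +4.1 kcal/mol before and +4.4 kcal/mol after the change, 0.3 kcal/mol apart. For this class the count runs over 204 pairs, which draw on 220 reactions: the median sizes are 2.9 kcal/mol for the shift of a reaction energy and 0.2 kcal/mol for the change of a difference; in eight pairs out of ten the change stays at 0.4 kcal/mol or less; of 128 pairs with a lower member in electronic energy, that member is still the lower in the zero-point-corrected energy in 124, the other one in none, and the call is too close in 4; the pairs counted for the class include this pair. In the case of one more pair from this class, carry the difference in electronic energy over unchanged; eight times out of ten the difference in the zero-point-corrected energy lies within 0.4 kcal/mol of that; the lower member stays the lower in 124 of 128 pairs that can be ranked; a difference changes by 0.2 kcal/mol in the median, a reaction energy on its own shifts by 2.9 kcal/mol: at least twice as much; the 0.4 kcal/mol reflects how the differences scatter, not how accurate the harmonic treatment is. The rule, applied to this pair, misses by 0.3 kcal/mol, within the 0.4 kcal/mol allowed; and the methyl member keeps the lower reaction energy from electronic energy to the zero-point-corrected energy.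

How often such an estimate holds was counted on some computed cases of the class; for further cases it may hold less often.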